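I look at two drawn molecules and ask what a forecaster who has only these drawings would think. The forecaster pictured a double transfer of hydrogen through a ring, one hydrogen going to carbon and one to oxygen. I want the atoms straight before I go on.

The reaction is `[O:1]=[CH2:7].[H]/N=C\[CH:9](C)[CH3:8]>>[OH:1][CH3:7].[H]/N=C\[C:9](C)=[CH2:8]`. To name the players, partner A is `[H]/N=C\[CH:9](C)[CH3:8]`, which bears H9, H8, C8 and C9, and partner B is `[CH2:7]=[O:1]`, which bears O1 and C7. Four bonds are at stake. C7-H9 forms. O1-H8 forms. H9-C9 breaks. H8-C8 breaks. The reacting atoms close a ring of six atoms at the saddle point. No carbon-carbon bond is made. What leaves is `CO` and `[H]/N=C\C(=C)C`.

Now the forecaster's reasoning. It reasoned that H9 would move like a hydride, since it lands on the carbonyl carbon. It reasoned that H8 would move like a proton, since it lands on oxygen. The forecaster thought that steps of this kind would be costly when the hydrogens come from a saturated carbon fragment. It expected some help at the tertiary carbon, from the conjugation that should develop with the imine group. It expected no such help at the methyl carbon. The forecaster judged the small aldehyde to be an eager taker of hydrogen, so the barrier should be as small as this class of reaction allows. It thought the energies of the two sides would be roughly balanced. From that balance it expected a transition state that is central, with both hydrogens moving in concert. For the two breaking bonds it expected clearly stretched lengths. It guessed that the hydride-like bond would be stretched further than the proton-like one, since a transfer between two carbons should need more stretching than a transfer to oxygen.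

That is the forecast. I turn to the optimised saddle point and take the geometry bond by bond.

I start at the tertiary carbon. The path begins with H9-C9 measuring 1.11 Å at the reactant end of the path. The saddle point has H9-C9 measuring 1.49 Å at the transition state. On this length, the forecast of 1.42 Å for H9-C9 was 0.07 Å too short, which counts as a hit.

Next the methyl carbon. There I find H8-C8 measuring 1.10 Å at the reactant end of the path, and then H8-C8 measuring 1.28 Å at the transition state. The forecast of 1.38 Å for H8-C8 was 0.10 Å too long, which counts as a hit.

The two forming bonds complete the ring. The optimised structure shows C7-H9 measuring 1.26 Å and O1-H8 measuring 1.30 Å. The vibrational analysis gives a single imaginary frequency of 1363i cm-1.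

How far has each bond come? I need a definition: by bond order is meant the Wiberg bond order in the IAO basis, by charge the IAO charge, at B3LYP-D3(BJ)/def2-SVP. On the side of H9, H9-C9 has covered 63% of the way to its product bond order at the transition state, and C7-H9 has covered 62% of the way to its product bond order. On the side of H8, H8-C8 has covered 46% of the way to its product bond order, and O1-H8 has covered 44% of the way to its product bond order. I also want one figure for the whole ring: on average the four forming and breaking bonds stand at 54% of their change in bond order. As to where the saddle point lies on the path, the blind forecast that the transition state would be central holds: the transition state is central.

Does charge move between the molecules? In the calculation, partner A has given up 0.29 e of charge at the transition state.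

Now the energy. The convention comes before any value: barriers are counted from the complex of the two partners; unless something else is named they are given in electronic energy, in the gas phase, at ωB97M-V/def2-TZVP//B3LYP-D3(BJ)/def2-SVP. The two ends of the path are separated by a 7.9 kcal/mol reaction energy in electronic energy between the minima at the two ends of the path at ωB97M-V/def2-TZVP//B3LYP-D3(BJ)/def2-SVP in the gas phase. At this level, and between these minima, the reaction is more uphill than the rough balance that the forecaster expected. What does the climb cost? I commit to one value, and the calculation yields a barrier in electronic energy above the complex of the two partners at ωB97M-V/def2-TZVP//B3LYP-D3(BJ)/def2-SVP in the gas phase that comes to 51.2 kcal/mol. Against that value, the blind forecast of 47.0 kcal/mol for the barrier in electronic energy above the complex of the two partners at ωB97M-V/def2-TZVP//B3LYP-D3(BJ)/def2-SVP in the gas phase was 4.2 kcal/mol too low.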